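At the reactant end of the path stand two partners, and the drawing is the one thing to trust so far: `C/[C:1](c1c(F)c(F)c(F)c(F)c1F)=[S+:9]\[O-:4].C[C:8]#[C:2]Br>>C[C@@:1]1(c2c(F)c(F)c(F)c(F)c2F)[S:9][O:4][C:8](C)=[C:2]1Br`. One partner is `C/[C:1](c1c(F)c(F)c(F)c(F)c1F)=[S+:9]\[O-:4]`. C1 carries a methyl group and a phenyl ring with five fluorine atoms, and a double bond joins it to S9. S9 has a positive formal charge, and O4, attached to S9, has a negative one. The other partner is `C[C:8]#[C:2]Br`: a triple bond joins C8, which carries a methyl group, to C2, which carries bromine.

The step drawn here, read from left to right, is a 1,3-dipolar cycloaddition of a sulfine (a thiocarbonyl oxide) to an alkyne.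

Reading the right-hand side of the drawing, two bonds form: C1-C2 and O4-C8. They close a ring of five atoms, running C1, S9, O4, C8, C2. C1-S9 drops to a single bond. C2-C8 is drawn as a double bond in `C[C:8]1=[C:2](Br)[C@:1](C)(c2c(F)c(F)c(F)c(F)c2F)[S:9][O:4]1`, with the methyl group still on C8 and bromine still on C2. In that drawing C1 has four different neighbours: its methyl group, the fluorinated ring, S9 and C2. The formal charges on S9 and O4 are gone.

Energies and distances have to come from the calculation. The level is B3LYP-D3(BJ)/def2-SVP in the gas phase and the energies are given in electronic energy, unless something else is named; a barrier is counted from the complex of the two partners. Charges are IAO charges and bond orders are Wiberg bond orders in the IAO basis. The path runs in one stage.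

So where along the path does the transition state lie? The transition state comes at 36% of the stretch of the path in which the bonds change. How high does it stand? The computed answer is a barrier of 21.5 kcal/mol in electronic energy above the complex of the two partners at B3LYP-D3(BJ)/def2-SVP in the gas phase. Beside it stands a barrier of 28.6 kcal/mol in electronic energy above the complex of the two partners at ωB97M-V/def2-TZVP//B3LYP-D3(BJ)/def2-SVP in the gas phase. And how much of the change in bond order has actually happened at that saddle point? The two forming bonds have made 28% of their change in bond order at the transition state, on average: by that measure (under 40% early, over 60% late) it is early; where it lies on the way, in per cent of the stretch, is another measure.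

Now the atoms themselves. Take C1 and C2, and O4 and C8, past the saddle point: how long are the gaps between them there, and what bond orders do they reach? At 48% of the stretch of the path in which the bonds change the electronic energy at B3LYP-D3(BJ)/def2-SVP in the gas phase is 18.8 kcal/mol above the complex of the two partners, with C1-C2 at 2.14 Å (bond order 0.48), O4-C8 at 2.01 Å (0.45). What do C1-C2 and O4-C8 measure further down the path? At 97% of that stretch the energy is -33.4 kcal/mol, with C1-C2 at 1.62 Å (bond order 0.94), O4-C8 at 1.42 Å (1.00).

The point at 97% of that stretch is not the path's end: its energy stands 19.3 kcal/mol above the minimum at the product end of the path. The step comes with a -52.7 kcal/mol reaction energy in electronic energy between the minima at the two ends of the path at B3LYP-D3(BJ)/def2-SVP in the gas phase. Oxidised sulfur needs a larger basis than def2-SVP. B3LYP-D3(BJ)/def2-SVP puts this step's reaction energy too low: on the same geometries ωB97M-V/def2-TZVP gives -46.8 kcal/mol.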